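`Clc1cccc([C:8]#[N+:1][O-:3])c1.C1[CH:2]=[CH:9]1`

Note to self, reading the drawn structures. On C8 of `Clc1cccc([C:8]#[N+:1][O-:3])c1` sits a meta-chlorophenyl ring, and that ring is the one group the carbon carries. The chlorine stands on the ring, meta to the ring carbon attached to C8. From C8 the chain runs on to N1 through a triple bond and then to O3 through a single bond. N1 has the formal plus charge and O3 the formal minus charge. The partner is cyclopropene, `C1[CH:2]=[CH:9]1`. C2 and C9 are joined by the double bond, each has one hydrogen, and a methylene group links them, which closes a three-membered ring. That methylene is the only thing attached to C2 and C9 apart from those hydrogens, and the two alkene carbons carry identical groups as drawn.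

The whole step is `Clc1cccc([C:8]#[N+:1][O-:3])c1.C1[CH:2]=[CH:9]1>>Clc1cccc([C:8]2=[N:1][O:3][C@H:9]3C[C@@H:2]23)c1`. The two ends of the chain attach to the two alkene carbons: C8-C2 forms and O3-C9 forms, in the same step. C8-N1 drops to a double bond and C2-C9 drops to a single bond. O3 stays attached to N1, drawn as a single bond on both sides. N1 and O3 carry no formal charge in the product, `Clc1cccc(C2=NO[C@H]3C[C@@H]23)c1`.

The new ring has five atoms, in the order C8, N1, O3, C9, C2. It shares one edge with the three-membered ring, and the methylene group still links C2 and C9. The meta-chlorophenyl ring ends up on C8, with its chlorine in the same place. C2 and C9 each keep their hydrogen, and both are stereocentres as drawn.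

A card of this reaction's class is counted over 54 reactions that we have computed ourselves, each with a path that joins its two ends; each is, as drawn, a 1,3-dipolar cycloaddition of a nitrile oxide to an alkene; all of them pair a nitrile oxide with a cyclopropene. At ωB97M-V/def2-TZVP//B3LYP-D3(BJ)/def2-SVP in the gas phase, all energies are electronic; a barrier counts from the separated molecules. The card's median barrier is 9.7 kcal/mol, and eight of ten of its barriers lie between 8.6 kcal/mol and 12.7 kcal/mol. The card's test on itself: each member is left out in turn and given the median of the others; the mean absolute error is 1.4 kcal/mol, and 70% of the estimates lie within two kcal/mol. This reaction's own estimate, made without it, is 9.7 kcal/mol. The barrier from the calculation itself is 9.2 kcal/mol. This barrier lies inside the span in which eight of ten of the card's barriers lie. The estimate came out 0.5 kcal/mol too high, a miss smaller than the card's mean error of 1.4 kcal/mol. At the saddle point, for C8-C2 the card's middle eight tenths run from 2.26 Å to 2.31 Å, the card's estimate is 2.28 Å, the calculated length 2.28 Å; for O3-C9 the card's middle eight tenths run from 2.35 Å to 2.52 Å, the card's estimate is 2.43 Å, the calculated length 2.43 Å. The saddle point is early, judged by how far the bond changes have come.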